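`CO[C@@H:8]1[CH2:6][CH:3]=[N:5]1`

A methoxy group and one hydrogen sit on C8 of `CO[C@@H:8]1[CH2:6][CH:3]=[N:5]1`, and C8 is bonded to both N5 and the methylene carbon C6. The other neighbour of C6 is C3, which carries one hydrogen and a double bond to N5. N5 itself carries no hydrogen. The molecule is a four-membered ring with one nitrogen in it, and the carbon bearing the methoxy group is the one stereocentre drawn. The step under discussion is `CO[C@@H:8]1[CH2:6][CH:3]=[N:5]1>>CO/[CH:8]=[N:5]/[CH:3]=[CH2:6]`. The step drawn here, read from left to right, is a four-electron ring opening of a 1-azetine.

Reading across the arrow, C6-C8 breaks, C6-C3 rises to a double bond, N5-C8 rises to a double bond, and C3-N5 drops to a single bond. As drawn, one bond breaks and none forms, and three others change order. The same four atoms remain linked in a chain that runs from C8 through N5 and C3 to C6, now a methylene end. The methoxy group stays on C8 on both sides of the arrow, with one hydrogen beside it, and the stereocentre drawn at C8 is absent from `C=C/N=C/OC`.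

To describe the bonds along the way, by bond order is meant the Wiberg bond order in the IAO basis, by charge the IAO charge. Several matters are open once the structures are on the table. How high does the path climb from the ring to its summit? Where does the transition state lie within the stretch in which the bonds change? Where in that stretch does the breaking bond C6-C8 reach the midpoint of its change? Does the path run in one stage or in several? Each of these belongs to the calculation, and none can be read from the drawings alone.

For the energies, barriers are counted from the minimum at the reactant end of the path; unless something else is named they are given in electronic energy, in the gas phase, at B3LYP-D3(BJ)/def2-SVP.

On the climb, the bond to look at is C6-C8, which joins the methylene carbon to the carbon bearing the methoxy group. At 26% of the stretch of the path in which the bonds change the electronic energy at B3LYP-D3(BJ)/def2-SVP in the gas phase is 16.7 kcal/mol above the minimum at the reactant end of the path, with C6-C8 at 1.91 Å (bond order 0.74).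

The next place to look is the summit itself. The transition state lies at 42% of the stretch of the path in which the bonds change, and judged by how far the bond changes have come, the transition state is central. The calculation assigns this saddle point a 20.2 kcal/mol barrier in electronic energy above the minimum at the reactant end of the path at B3LYP-D3(BJ)/def2-SVP in the gas phase. Beside that figure stands a 23.0 kcal/mol barrier in electronic energy above the minimum at the reactant end of the path at ωB97M-V/def2-TZVP//B3LYP-D3(BJ)/def2-SVP in the gas phase.

And the breaking bond: where does its change reach the midpoint? C6-C8 reaches half of its change at 45% of the stretch of the path in which the bonds change. How many stages does the profile have? The path runs in one stage.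

Beyond the summit, the atoms to look at are again C6 and C8, which share no drawn bond on the product side of the arrow. At 95% of the stretch of the path in which the bonds change the electronic energy at B3LYP-D3(BJ)/def2-SVP in the gas phase is 0.1 kcal/mol above the minimum at the reactant end of the path, with C6-C8 at 2.45 Å (bond order 0.11). The point at 95% of that stretch is not the path's end: its energy stands 21.0 kcal/mol above the minimum at the product end of the path. The calculation finds a -20.9 kcal/mol reaction energy in electronic energy between the minima at the two ends of the path at B3LYP-D3(BJ)/def2-SVP in the gas phase.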